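`COC(=O)[C:2]1=[C:1](C)[CH2:6][S@@:8](=O)[O:4][CH2:5]1>>COC(=O)[C:2]([C:1](C)=[CH2:6])=[CH2:5].O=[S:8]=[O:4]`

`C[C:1]1=[C:2](OC(F)(F)F)[CH2:5][O:4][S@:8](=O)[CH2:6]1>>C[C:1]([C:2](OC(F)(F)F)=[CH2:5])=[CH2:6].O=[S:8]=[O:4]`

One class holds both reactions shown: taken from left to right as drawn, either one is a retro-hetero-Diels-Alder loss of sulfur dioxide from a sultine to a diene.

The methoxycarbonyl member and the trifluoromethoxy member have the same six-membered ring on the left-hand side: C1 and C2 joined by a double bond, C2 bonded to C5, C5 to O4, O4 to S8, S8 to C6 and C6 to C1, with a methyl group on C1 and a second oxygen doubly bonded to S8. The right-hand side of each reaction holds two separate molecules, an open-chain diene and sulfur dioxide. The ring is gone in both: C6-S8 breaks and C5-O4 breaks. In the diene, C6-C1 rises to a double bond and C2-C5 rises to a double bond, while C1-C2 drops to a single bond. In sulfur dioxide, O4-S8 rises to a double bond. The one group that is changed sits on C2: the methoxycarbonyl member carries a methoxycarbonyl group there, bonded through its carbonyl carbon, and the trifluoromethoxy member a trifluoromethoxy group, bonded through its oxygen. On the left-hand side C2 is an atom of the ring's double bond and stands next to C5, one end of the breaking C5-O4. On the right-hand side the group stands on C2, an inner carbon of the diene, next to the methylene end C5.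

At neither level is a structure relaxed again: reactants and products stand as optimised at B3LYP-D3(BJ)/def2-SVP; the four reaction energies are electronic energies, computed for the gas phase; lower means further towards the negative; at 1.0 kcal/mol or less apart, two reaction energies are too close to call; for both members the reaction energy is taken between the separate, relaxed molecules of the two sides, right-hand side less left-hand side.

The reaction energies at B3LYP-D3(BJ)/def2-SVP are 16.9 kcal/mol (the methoxycarbonyl member) and 15.1 kcal/mol (the trifluoromethoxy member): the trifluoromethoxy member is lower in reaction energy by 1.8 kcal/mol.

At ωB97M-V/def2-TZVP the methoxycarbonyl member shows a reaction energy of 9.9 kcal/mol, the trifluoromethoxy member one of 8.7 kcal/mol: a difference of 1.2 kcal/mol, and the trifluoromethoxy member lies lower.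

The trifluoromethoxy member's reaction energy less the methoxycarbonyl member's equals the energy of an exchange on paper, in which the trifluoromethoxy member's reaction runs forwards and the methoxycarbonyl member's backwards.

On going from B3LYP-D3(BJ)/def2-SVP to ωB97M-V/def2-TZVP the reaction energy of the methoxycarbonyl member shifts by -7.0 kcal/mol, the one of the trifluoromethoxy member by -6.4 kcal/mol; that takes the difference from -1.8 kcal/mol to -1.2 kcal/mol: a change of 0.6 kcal/mol.

From 266 reactions of this class 306 pairs were formed and counted: this change of level shifts a reaction energy by 5.8 kcal/mol and the difference within a pair by 0.4 kcal/mol, median sizes; in eight pairs out of ten the difference changes by at most 1.4 kcal/mol; ranking is possible at B3LYP-D3(BJ)/def2-SVP for 159 pairs: at ωB97M-V/def2-TZVP the ranking comes out the same in 123, opposite in none, too close to call in 36; this pair is one of the pairs counted for the class.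

Given a further pair from this class, the difference at B3LYP-D3(BJ)/def2-SVP serves as the estimate at ωB97M-V/def2-TZVP, to within 1.4 kcal/mol eight times out of ten; of the 159 ranked pairs the ranking survives in 123; one reaction energy alone shifts by 5.8 kcal/mol in the median, at least double the 0.4 kcal/mol of a difference; the counts compare one setting with the other and give no verdict on either level.

Carried over unchanged, this pair's difference would be off by 0.6 kcal/mol, within the 1.4 kcal/mol allowed; the trifluoromethoxy member stays the lower member, at B3LYP-D3(BJ)/def2-SVP and at ωB97M-V/def2-TZVP.

How often such an estimate holds was counted on some computed cases of the class; for further cases it may hold less often.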